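How high is the barrier when this ester-bearing pyrone meets a chlorinated alkene, and what margin do I keep for a further step of the same class?

Good question; let us take it slowly and read the structures. In the pyrone `COC(=O)[c:4]1[cH:6][cH:3][cH:7]oc1=O`, C4 carries the methyl ester group and stands next to the ring's carbonyl carbon, while C7 carries one hydrogen and is bonded to the ring oxygen. In the alkene `[CH2:8]=[C:9](C)Cl`, C9 carries a chlorine and a methyl group, and C8 is a methylene end. Here is the reaction as drawn, with the reacting atoms labelled: `COC(=O)[c:4]1c(=O)o[cH:7][cH:3][cH:6]1.C[C:9](Cl)=[CH2:8]>>COC(=O)[C@:4]12C(=O)O[C@H:7]([CH:3]=[CH:6]1)[CH2:8][C@:9]2(C)Cl`.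

The step drawn here, read from left to right, is a Diels-Alder reaction of a 2-pyrone with an alkene.

Now follow the bonds. Two bonds form: C4-C9 joins the ester-bearing carbon to the chlorine-bearing carbon, and C7-C8 joins the oxygen-bearing carbon to the methylene end. In the pyrone, C4-C6 drops to a single bond, C3-C7 drops to a single bond, and C6-C3 rises to a double bond. In the alkene, C9-C8 drops to a single bond.

What is new in the product `COC(=O)[C@:4]12[CH:6]=[CH:3][C@H:7]([CH2:8][C@:9]1(C)Cl)OC2=O` is a six-membered carbon ring made of C4, C6, C3, C7, C8 and C9, spanned between C4 and C7 by a bridge of the carbonyl carbon and the ring oxygen. C4 now bears four carbons and no hydrogen, C9 bears the chlorine, the methyl group, C4 and C8, and C8 is a methylene link between C7 and C9.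

In this class two molecules meet at the saddle point; level, geometries and harmonic frequencies: B3LYP-D3(BJ)/def2-SVP, gas phase; both barriers count from the separated molecules. The energy that vibrations keep at absolute zero, the zero-point energy, differs between starting point and saddle point: that difference is added to the electronic barrier. This step's barrier: 14.4 kcal/mol in electronic energy, 15.7 kcal/mol with zero-point energy; the correction is +1.3 kcal/mol. Among 180 steps of this class the correction runs from +1.3 kcal/mol to +1.7 kcal/mol in four cases of five, with +1.5 kcal/mol as its median; the step told here lies at the lower end of that range. An estimate for a further step of the class: its electronic barrier and 1.5 kcal/mol on top, give or take 0.2 kcal/mol; at least four counted steps in five bear that out. Checked on this step itself: 15.9 kcal/mol from the rule, 15.7 kcal/mol from the calculation, a distance of 0.2 kcal/mol, inside the margin.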